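The first thought on seeing the step `Cl[C:7]1=[CH:3]C[CH:2]=[CH:4]1.C/[N:1]=[CH:9]/C1CCC1>>C[N:1]1[C@H:3]2C[C@H:2]([CH:4]=[C:7]2Cl)[C@@H:9]1C1CCC1` went to the carbon-nitrogen double bond of the second molecule. The forecaster reasoned that an unactivated imine would be a weak match for a neutral diene.

What do the structures themselves settle? The step drawn here, read from left to right, is a hetero-Diels-Alder reaction of a diene with a heterodienophile. Partner A is `Cl[C:7]1=[CH:3]C[CH:2]=[CH:4]1`, which bears C2, C3, C4 and C7, and partner B is `C/[N:1]=[CH:9]/C1CCC1`, which bears N1 and C9. Partner A is a ring of five atoms. Chlorine stands on C7, and one unlabelled methylene carbon links C2 and C3. Partner B carries a methyl group on N1 and a cyclobutyl group on C9. Two bonds form, C2-C9 and C3-N1. C9-N1 drops to a single bond. C2-C4 and C7-C3 each drop to a single bond, while C4-C7 rises to a double bond. The methylene carbon ends as the one-atom bridge of a bicyclic amine.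

How high should the climb be? The forecaster reasoned that the chlorine would do little beyond a mild inductive pull. It concluded that nothing in the pair would ease the barrier, with no Lewis acid and no electron-poor imine present.

Which of the two new bonds should be the shorter one at the saddle point? The forecaster argued that the imine carbon would be the electrophilic end and would carry the bonding. It expected C2-C9 to be the shorter bond. The forecaster judged that nitrogen would be less willing to bond, and it expected C3-N1 to be the longer one.

Where should the saddle point lie along the path? The forecaster expected a central transition state for a concerted step of modest exothermicity.

What does the calculation give for the climb? Unless the sentence names something else, read every energy as enthalpy at B3LYP-D3(BJ)/def2-SVP in the gas phase and every barrier as measured from the separated molecules. The calculation opens with a barrier of 21.7 kcal/mol at B3LYP-D3(BJ)/def2-SVP in the gas phase, in electronic energy, above the separated molecules. The climb comes out as a barrier of 22.8 kcal/mol at B3LYP-D3(BJ)/def2-SVP in the gas phase, in enthalpy, above the separated molecules. The blind forecast of 23.0 kcal/mol for the barrier in enthalpy above the separated molecules at B3LYP-D3(BJ)/def2-SVP in the gas phase turned out 0.2 kcal/mol too high, which counts as a hit. Across the whole step stands a -11.3 kcal/mol reaction energy at B3LYP-D3(BJ)/def2-SVP in the gas phase, in enthalpy, between the separate, relaxed molecules of the two sides.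

How long are the forming bonds at the top of that climb? The optimised structure has a C2-C9 distance of 2.14 Å at the transition state. The forecast of 2.20 Å for C2-C9 turned out 0.06 Å too long, which counts as a hit. For the bond to nitrogen it has a C3-N1 distance of 2.05 Å. The forecast of 2.50 Å for C3-N1 turned out 0.45 Å too long. The guess that C2-C9 would be the shorter bond at the saddle point does not hold: C3-N1 is the shorter one. The path ends with a C2-C9 distance of 1.57 Å at the product end of the path and a C3-N1 distance of 1.49 Å.

What does reshaping the two molecules cost? The electronic distortion energy of partner B at B3LYP-D3(BJ)/def2-SVP in the gas phase, 15.9 kcal/mol, is smaller than that of partner A, 23.8 kcal/mol. The contact between the two brings an electronic interaction energy of -18.1 kcal/mol between the two distorted partners at the transition state at B3LYP-D3(BJ)/def2-SVP in the gas phase.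

Which orbital pair lies closer, and which way does charge move? Partner A offers the HOMO of partner A at -6.2 eV and the LUMO of partner A at -0.9 eV. Partner B offers the HOMO of partner B at -6.7 eV and the LUMO of partner B at -0.1 eV. Comparing across the pair, the gap from the HOMO of partner B to the LUMO of partner A, 5.8 eV, is smaller than the gap from the HOMO of partner A to the LUMO of partner B, 6.1 eV. By bond order is meant the Wiberg bond order in the IAO basis, by charge the IAO charge. In the optimised structure, partner A has given up 0.09 e of charge at the transition state, and partner B has taken up 0.09 e of charge at the transition state.

How far have the bonds come? The two forming bonds carry a bond order of 0.44 for C2-C9 at the transition state and a bond order of 0.43 for C3-N1. Inside the ring of partner A stand a bond order of 1.44 for C4-C7, a bond order of 1.36 for C2-C4 and a bond order of 1.34 for C7-C3. The carbon-nitrogen link of partner B has a bond order of 1.41 for C9-N1. Read as progress, C2-C9 has made 46% of its change in bond order, and C3-N1 has made 44% of its change in bond order. As for the sequence of the two bonds, at the transition state, C2-C9 and C3-N1 are about equally far along, with a synchronicity of 0.98 at the transition state. On the course of the step, along the path C2-C9 and C3-N1 change together, and the path has a single stage. Taking stock of both new bonds, the two forming bonds have made 45% of their change in bond order on average at the transition state. On where the saddle point lies, the blind forecast that the transition state would be central holds: the saddle point is central.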